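Both paths start from the same molecule and end at the same two products, and as drawn they are one and the same reaction: `N#CC[C:8]1=[CH:3][CH2:1][O:7][S@:9](=O)[CH2:4]1>>N#CC[C:8]([CH:3]=[CH2:1])=[CH2:4].O=[S:9]=[O:7]`. Look first at the starting material, `N#CC[C:8]1=[CH:3][CH2:1][O:7][S@:9](=O)[CH2:4]1`. It is a six-membered ring made of C8, C3, C1, O7, S9 and C4. The ring holds one carbon-carbon double bond, C8-C3, and the side chain on C8 ends in a cyano group. C4 is a methylene end between S9 and C8, and C1 is a methylene end between O7 and C3. S9 carries a second oxygen outside the ring.

Two bonds break: C4-S9 and C1-O7. One is a carbon-sulfur bond and the other a carbon-oxygen bond. The ring opens in two places, and sulfur leaves with both its oxygens as sulfur dioxide, `O=[S:9]=[O:7]`. What stays behind is the diene `[CH2:1]=[CH:3][C:8](=[CH2:4])CC#N`. In the same step C4-C8 rises to a double bond, C3-C1 rises to a double bond and C8-C3 drops to a single bond. On the sulfur side, O7-S9 rises to a double bond.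

The two paths break and make the same bonds, then, and differ by name: one goes by exo, the other by endo. In both, the reacting atoms form a ring of six atoms at the transition state. For anyone planning to make this diene, three things are open. How high is the barrier on each path? Which path does the calculation favour, and by how much? And what tells the two transition states apart?

Start with where the transition states stand. The bond orders are of Wiberg's kind, in the IAO basis and the charges are IAO charges, at B3LYP-D3(BJ)/def2-SVP. Looking along each path from start to finish, the transition state is central in both paths.

Now the heights. Energies are given in electronic energy at ωB97M-V/def2-TZVP//B3LYP-D3(BJ)/def2-SVP in the gas phase, unless something else is named, and a barrier is counted from the reactant at its lowest located minimum. With the reactant shared by both routes, from the exo path to the endo path the barrier in electronic energy above the reactant at its lowest located minimum at ωB97M-V/def2-TZVP//B3LYP-D3(BJ)/def2-SVP in the gas phase goes down by 4.6 kcal/mol, from 28.3 kcal/mol to 23.7 kcal/mol. As a verdict on the pair, the endo path is favoured over the exo path, of the paths computed.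

What tells the two transition states apart? The natural place to look is the pair of breaking bonds and the atoms at their ends. The two paths are about the same in the share of its change in bond order that C4-S9 has made, the share of its change in bond order that C1-O7 has made, the charge on C4, the charge on C1 and the charge on S9, all at the transition state.

Then there is O7, the ring oxygen that ends up on sulfur in the product. In the calculation, the charge on O7 at the exo transition state, -0.66 e, is more positive than that at the endo transition state, -0.69 e.

Now the products. Each path delivers the same diene and the same sulfur dioxide. The reaction energy in electronic energy between the separate, relaxed molecules of the two sides at ωB97M-V/def2-TZVP//B3LYP-D3(BJ)/def2-SVP in the gas phase on the exo path, 8.8 kcal/mol, and that on the endo path, 8.8 kcal/mol, are about the same.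

One comparison remains, with the energies from the method that supplied the geometries. The barrier in electronic energy above the reactant at its lowest located minimum at B3LYP-D3(BJ)/def2-SVP in the gas phase on the exo path, 22.7 kcal/mol, is higher than that on the endo path, 19.4 kcal/mol.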